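`COC(OC)c1ccc[c:9]([N:4]=[N+:8]=[N-:1])[n:2]1>>COC(OC)c1ccc[c:9]2[n:4][n:8][n:1][n:2]12`

`c1cc(-c2ccoc2)[n:2][c:9]([N:4]=[N+:8]=[N-:1])c1>>c1cc(-c2ccoc2)[n:2]2[n:1][n:8][n:4][c:9]2c1`

The two reactions shown share their class: either one, taken from left to right as drawn, is an azide-tetrazole ring closure.

One swap separates the two structures: the dimethoxymethyl member carries a dimethoxymethyl group, a carbon bearing one hydrogen and two methoxy groups, and the 3-furyl member has a 3-furyl group in that spot, a furan ring attached through a carbon that has no bond to the furan oxygen. Left-hand side, in both members: a pyridine ring with an azide group on C9, the ring carbon bonded to ring nitrogen N2. The azide chain runs N4, N8, N1, with N4 on C9, a formal plus charge on N8 and a formal minus charge on N1. Right-hand side, in both members: one fused molecule with no formal charges, where a five-membered ring of four nitrogens and one carbon shares an edge with the six-membered ring. New bond: N2-N1 forms, closing that ring. C9-N4 gains double-bond character. Nothing breaks as drawn; what is gone is the open azide chain. Position of the swapped group, same on both sides: on the other ring carbon bonded to N2. That places it next to N2, on an atom whose own bonds stay as drawn.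

Two reaction energies within 1.0 kcal/mol of each other are too close to call; otherwise the more negative one is named as the lower; reactants and products keep the structures optimised at B3LYP-D3(BJ)/def2-SVP, at whichever level their energy is computed; either member's reaction energy is a difference between the reactant and the product, each at its lowest located minimum: right-hand side less left-hand side; the four reaction energies are electronic energies, computed for the gas phase.

For the reaction energy at B3LYP/def2-SVP the calculation returns 2.8 kcal/mol for the dimethoxymethyl member and 1.4 kcal/mol for the 3-furyl member; the difference comes to 1.4 kcal/mol, and the lower value belongs to the 3-furyl member.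

The reaction energies at B3LYP-D3(BJ)/def2-SVP are 1.5 kcal/mol (the dimethoxymethyl member) and 0.0 kcal/mol (the 3-furyl member): a difference of 1.5 kcal/mol, and the 3-furyl member lies lower.

The difference, the 3-furyl member's reaction energy less the dimethoxymethyl member's, is what a formal exchange would cost or give: the 3-furyl member's reaction forwards together with the dimethoxymethyl member's backwards.

The dimethoxymethyl member's reaction energy shifts by -1.3 kcal/mol between B3LYP/def2-SVP and B3LYP-D3(BJ)/def2-SVP; the 3-furyl member's shifts by -1.4 kcal/mol; the difference was -1.4 kcal/mol and becomes -1.5 kcal/mol: a change of 0.1 kcal/mol.

The count for this class covers 447 pairs built from 391 reactions: the median sizes are 0.7 kcal/mol for the shift of a reaction energy and 0.1 kcal/mol for the change of a difference; in eight pairs out of ten the change stays at 0.1 kcal/mol or less; 166 pairs can be ranked at B3LYP/def2-SVP, and at B3LYP-D3(BJ)/def2-SVP the ranking is unchanged in 159, reversed in none and lost, as too close, in 7; this pair was itself counted for the class.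

Looking ahead to the next pair of this class, carry the difference at B3LYP/def2-SVP over unchanged; eight times out of ten the difference at B3LYP-D3(BJ)/def2-SVP lies within 0.1 kcal/mol of that; in 159 of the 166 ranked pairs the lower member stays the same; single reaction energies are shifted at least twice as much, 0.7 kcal/mol against 0.1 kcal/mol in the median; what is measured is the change of level, not the error of either level.

Held against that rule, this pair's difference changes by 0.1 kcal/mol, within the rule's 0.1 kcal/mol; the 3-furyl member stays the lower member, at B3LYP/def2-SVP and at B3LYP-D3(BJ)/def2-SVP.

How often such an estimate holds was counted on some computed cases of the class; for further cases it may hold less often.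

B3LYP-D3(BJ)/def2-SVP puts the reaction energies too high: on the same geometries ωB97M-V/def2-TZVP gives -3.8 kcal/mol for the dimethoxymethyl member and -4.7 kcal/mol for the 3-furyl member. In electronic energy the step for the dimethoxymethyl member is therefore downhill, not uphill.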